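We begin at the board with the ring of atoms in which the bonds change, and to find it we write out the step: `C/[CH:4]=[CH:1]/[CH:9]=[CH:7]/c1ccccc1.FC(F)[CH:6]=[O:8]>>C[C@H:4]1[CH:1]=[CH:9][C@@H:7](c2ccccc2)[O:8][C@H:6]1C(F)F`

As drawn, from left to right, this step is a hetero-Diels-Alder reaction of a diene with a heterodienophile.

Let us read the drawing slowly. C4 carries the methyl group, C7 carries the phenyl group, and C6 carries the difluoromethyl group, with O8 as its doubly bonded partner. Two bonds form, C4-C6 and C7-O8. We walk around from C4 through C1, C9, C7 and O8 to C6, and from C6 back to C4. At the saddle point these reacting atoms form a ring of six, and the transition state is endo, with the difluoromethyl group as the reference group. Along that ring, C4-C1 drops to a single bond, C9-C7 drops to a single bond, and C6-O8 drops to a single bond, while C1-C9 rises to a double bond.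

The calculation locates the saddle point and the minima on both sides at B3LYP-D3(BJ)/def2-SVP. Every other level on our board is a single point on those structures. So we have three questions to put to this one saddle point. How high is the barrier at the level that found the structures? What do the other two levels give? And how far does each of them stand from the first?

Unless something else is named, barriers are counted from the separated molecules and given in electronic energy, in the gas phase, at B3LYP-D3(BJ)/def2-SVP.

We start with the level of the structures, which has a barrier that comes to 12.0 kcal/mol above the separated molecules, in electronic energy at B3LYP-D3(BJ)/def2-SVP in the gas phase. The next name on our list carries a barrier that comes to 21.0 kcal/mol above the separated molecules, in electronic energy at B3LYP/def2-SVP//B3LYP-D3(BJ)/def2-SVP in the gas phase. With another functional and another basis set, we write down a barrier that comes to 19.8 kcal/mol above the separated molecules, in electronic energy at ωB97X-D/def2-TZVP//B3LYP-D3(BJ)/def2-SVP in the gas phase.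

Now the two ends of the step, in the same order of levels. The first entry is a reaction energy of -27.0 kcal/mol between the separate, relaxed molecules of the two sides, in electronic energy at B3LYP-D3(BJ)/def2-SVP in the gas phase. Beside it we write a reaction energy of -18.3 kcal/mol between the separate, relaxed molecules of the two sides, in electronic energy at B3LYP/def2-SVP//B3LYP-D3(BJ)/def2-SVP in the gas phase. The third entry is a reaction energy of -26.9 kcal/mol between the separate, relaxed molecules of the two sides, in electronic energy at ωB97X-D/def2-TZVP//B3LYP-D3(BJ)/def2-SVP in the gas phase.

Back to the barriers, and we set each single point against the entry we began with. With B3LYP-D3(BJ)/def2-SVP as the reference, B3LYP/def2-SVP//B3LYP-D3(BJ)/def2-SVP gives a barrier, counted from the separated molecules, that is 9.0 kcal/mol higher, in electronic energy in the gas phase. For the remaining name on the list, with B3LYP-D3(BJ)/def2-SVP as the reference, ωB97X-D/def2-TZVP//B3LYP-D3(BJ)/def2-SVP gives a barrier, counted from the separated molecules, that is 7.8 kcal/mol higher, in electronic energy in the gas phase.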